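What do the drawn structures alone tell us? In `C[C:3](=O)[C:4](O)(O)[CH:5](O)O` the carbonyl carbon C3 carries a methyl group and a doubly bonded oxygen, and it is joined to C4. C4 bears two hydroxyl groups and is joined to C5. C5 also bears two hydroxyl groups, and in addition the hydrogen H5. The reacting atoms are thus a chain of three carbons with a hydrogen at its end.

What has to change to reach `O[C:5](O)=[C:4](O)O` and `C[CH:3]=O`? The bond C4-C3 breaks, which sets the acetyl fragment free. The bond C5-H5 breaks, and the bond C3-H5 forms, so the hydrogen ends on the former ketone carbon and turns it into an aldehyde carbon. The bond C4-C5 rises to a double bond, leaving an alkene with four hydroxyl groups. At the saddle point the reacting atoms C3, C4, C5 and H5 form a ring of four atoms.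

A sceptic now wants a height for this saddle point, and has to ask what such a height refers to. Which level gave the geometries, in which medium, in which kind of energy, and counted from where? For what comes next, the level is B3LYP-D3(BJ)/def2-SVP in the gas phase and the energies are given in electronic energy, unless something else is named; a barrier is counted from the minimum at the reactant end of the path. The saddle point and the minima on both sides were optimised there; every other level is a single point on those geometries.

How high is the climb where the geometries were found? The calculation gives a barrier of 58.0 kcal/mol in electronic energy above the minimum at the reactant end of the path at B3LYP-D3(BJ)/def2-SVP in the gas phase. And where does the path end? The calculation gives a 25.6 kcal/mol reaction energy in electronic energy between the minima at the two ends of the path at B3LYP-D3(BJ)/def2-SVP in the gas phase.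

What is left when the dispersion correction is taken out of the name and the basis set is kept? The calculation gives a barrier of 58.2 kcal/mol in electronic energy above the minimum at the reactant end of the path at B3LYP/def2-SVP//B3LYP-D3(BJ)/def2-SVP in the gas phase. Set against the starting value, going from B3LYP-D3(BJ)/def2-SVP to B3LYP/def2-SVP//B3LYP-D3(BJ)/def2-SVP, in electronic energy in the gas phase, moves the barrier, counted from the minimum at the reactant end of the path, by 0.2 kcal/mol, which counts as about the same. For the two ends of the path this level gives a 25.3 kcal/mol reaction energy in electronic energy between the minima at the two ends of the path at B3LYP/def2-SVP//B3LYP-D3(BJ)/def2-SVP in the gas phase.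

What does the next level in the list return? The calculation gives a barrier of 65.4 kcal/mol in electronic energy above the minimum at the reactant end of the path at M06-2X/def2-TZVP//B3LYP-D3(BJ)/def2-SVP in the gas phase. In terms of the shift, going from B3LYP-D3(BJ)/def2-SVP to M06-2X/def2-TZVP//B3LYP-D3(BJ)/def2-SVP, in electronic energy in the gas phase, raises the barrier, counted from the minimum at the reactant end of the path, by 7.4 kcal/mol. The companion number is a 28.5 kcal/mol reaction energy in electronic energy between the minima at the two ends of the path at M06-2X/def2-TZVP//B3LYP-D3(BJ)/def2-SVP in the gas phase.

One level remains to be asked. The calculation gives a barrier of 63.6 kcal/mol in electronic energy above the minimum at the reactant end of the path at ωB97M-V/def2-TZVP//B3LYP-D3(BJ)/def2-SVP in the gas phase, and beside it stands a 29.8 kcal/mol reaction energy in electronic energy between the minima at the two ends of the path at ωB97M-V/def2-TZVP//B3LYP-D3(BJ)/def2-SVP in the gas phase. As for the distance from the geometry's own level, going from B3LYP-D3(BJ)/def2-SVP to ωB97M-V/def2-TZVP//B3LYP-D3(BJ)/def2-SVP, in electronic energy in the gas phase, raises the barrier, counted from the minimum at the reactant end of the path, by 5.6 kcal/mol.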